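`C[C:9]#[N+:5][CH2-:3].CC[C:2]#[CH:6]>>CC[C:2]1=[CH:6][CH2:3][N:5]=[C:9]1C`

`C[C:9]#[N+:5][CH2-:3].c1csc([C:2]#[CH:6])c1>>C[C:9]1=[N:5][CH2:3][CH:6]=[C:2]1c1cccs1`

As drawn, from left to right, either reaction is a 1,3-dipolar cycloaddition of a nitrile ylide to an alkyne.

Same in both the ethyl member and the 2-thienyl member: the ylide, `[CH2-:3][N+:5]#[C:9]C`. Its reacting part is a chain of three heavy atoms. C3 is a methylene end with the formal negative charge, N5 has the formal positive charge, and C9 carries a methyl group and is triple-bonded to N5. The alkyne always brings the same reacting pair: C2 and C6, joined by the triple bond, with C6 the terminal carbon and its one hydrogen. Two bonds form, C9-C2 and C3-C6, and no bond breaks as drawn. C2-C6 drops to a double bond. The ylide's carbon-nitrogen triple bond is drawn double in the product, and the formal charges are gone.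

The one change is the group on C2. The ethyl member has an ethyl group there, `[CH:6]#[C:2]CC`. The 2-thienyl member has a thiophene ring there, attached through the ring carbon next to sulfur, `[CH:6]#[C:2]c1cccs1`. Either way, the group sits directly on a reacting atom, one end of the new C9-C2 bond. The products are `CC[C:2]1=[CH:6][CH2:3][N:5]=[C:9]1C` and `C[C:9]1=[N:5][CH2:3][CH:6]=[C:2]1c1cccs1`: each a five-membered ring of C2, C6, C3, N5 and C9, with the varied group on C2 and the methyl group on C9.

The two barriers have the same kind of zero: the separated molecules; each structure is the one optimised at B3LYP-D3(BJ)/def2-SVP, whatever the level of its energy; at 1.0 kcal/mol or less a gap counts as too close to call; the kind of energy and the medium stay the same throughout: electronic energy, in the gas phase.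

At B3LYP-D3(BJ)/def2-SVP the barrier is 6.4 kcal/mol for the ethyl member and 4.1 kcal/mol for the 2-thienyl member: the 2-thienyl member has the lower barrier, by 2.3 kcal/mol.

The ethyl member comes to a barrier of 7.9 kcal/mol at B3LYP-D3(BJ)/def2-TZVP, the 2-thienyl member to one of 6.1 kcal/mol: the 2-thienyl member has the lower barrier, by 1.8 kcal/mol.

Between B3LYP-D3(BJ)/def2-SVP and B3LYP-D3(BJ)/def2-TZVP the two barriers move by +1.5 kcal/mol (the ethyl member) and +2.0 kcal/mol (the 2-thienyl member); with its sign, as the 2-thienyl member's barrier less the ethyl member's, the gap reads -2.3 kcal/mol and then -1.8 kcal/mol: a move of 0.5 kcal/mol.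

Across 260 counted pairs of 262 reactions in this class, a barrier's move has a median size of 1.6 kcal/mol, a gap's move one of 0.2 kcal/mol, and eight of ten gaps move by no more than 0.5 kcal/mol; 177 of the pairs have a gap that is called at B3LYP-D3(BJ)/def2-SVP: at B3LYP-D3(BJ)/def2-TZVP the order is kept in 157 of these, turned round in none and too close to call in 20; this pair is one of those counted.

Where a further pair of the class comes in, take the gap at B3LYP-D3(BJ)/def2-SVP as the estimate of the gap at B3LYP-D3(BJ)/def2-TZVP, usually to within 0.5 kcal/mol; a single barrier is another matter: its median move, 1.6 kcal/mol, is at least twice the gap's, 0.2 kcal/mol; what is counted is what the change of level does to a pair's gap, not the error of either level.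

This pair's gap moves by 0.5 kcal/mol, within the allowance of 0.5 kcal/mol; the pair's order holds: the 2-thienyl member has the lower barrier at B3LYP-D3(BJ)/def2-SVP and at B3LYP-D3(BJ)/def2-TZVP.

How often such an estimate holds was counted on some computed cases of the class; for further cases it may hold less often.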